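I start with the drawing, `CO[c:9]1o[cH:4][cH:5][cH:8]1.c1coc(C[CH:6]=[O:3])c1>>CO[C@:9]12O[C@H:4]([CH:5]=[CH:8]1)[O:3][C@@H:6]2Cc1ccco1`, and I read it atom by atom. The five-membered ring carries a methoxy group on C9. C4, at the other side of the ring oxygen, carries only a hydrogen. In the aldehyde, C6 is doubly bonded to O3 and also holds a methylene. That methylene carries the 2-furyl group. Two bonds form: C9-C6 and C4-O3. C6-O3 drops to a single bond. C9-C8 and C5-C4 drop to single bonds, and C8-C5 rises to a double bond.

Now the partner of the other member: `CCOC(=O)C[CH:6]=[O:3]`. I see the ethoxycarbonyl group on that same methylene, and the ring partner stays as it was. So the one change sits one carbon away from C6, an atom that gains a bond. It stands on no reacting atom.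

I have three questions. What happens to the barrier? What happens at C9-C6, the new bond at C6? And what happens at C4-O3, at the far end of the aldehyde?

I need energies now. Unless something else is named, barriers are counted from the separated molecules and given in electronic energy, in the gas phase, at ωB97M-V/def2-TZVP//B3LYP-D3(BJ)/def2-SVP. Across the pair, from the 2-furyl member to the ethoxycarbonyl member the barrier in electronic energy above the separated molecules at ωB97M-V/def2-TZVP//B3LYP-D3(BJ)/def2-SVP in the gas phase goes down by 1.3 kcal/mol, from 22.7 kcal/mol to 21.4 kcal/mol.

I turn to the transition states. In each member the reacting atoms form a ring of six atoms, endo. To judge how far a bond has come, I fix the measure: the bond orders are of Wiberg's kind, in the IAO basis, at B3LYP-D3(BJ)/def2-SVP. I take C9-C6, then C4-O3, and I set the members side by side. The two members are about the same in the C9-C6 distance, the C4-O3 distance, the share of its change in bond order that C9-C6 has made and the share of its change in bond order that C4-O3 has made, all at the transition state.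

Which new bond has come further inside each member? I check them one at a time. At the transition state of the 2-furyl member, C4-O3 is less advanced than C9-C6. At the transition state of the ethoxycarbonyl member, C4-O3 is less advanced than C9-C6.

Where does the saddle point stand on the path? The transition state is central in both members.

Where does the step end? The reaction energy in electronic energy between the separate, relaxed molecules of the two sides at ωB97M-V/def2-TZVP//B3LYP-D3(BJ)/def2-SVP in the gas phase for the 2-furyl member, -3.5 kcal/mol, and that for the ethoxycarbonyl member, -3.1 kcal/mol, are about the same.

I take one last look at the pair of barriers, this time with the method used for the geometries. The barrier in electronic energy above the separated molecules at B3LYP-D3(BJ)/def2-SVP in the gas phase for the 2-furyl member, 20.6 kcal/mol, is higher than that for the ethoxycarbonyl member, 17.3 kcal/mol.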